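`C=C(/[C:1](N)=[CH:2]\O)[NH:5]C`

One bond has to be made: N5-C2 forms. As drawn, no bond is broken. C1-C2, a double bond in the reactant, drops to a single bond in the product.

What does the starting material look like? It is `C=C(/[C:1](N)=[CH:2]\O)[NH:5]C`. C1 carries an amino group and is joined to C2 by the double bond. C2 carries a hydroxyl group and one hydrogen. C1 is also bonded to a carbon that bears a terminal methylene group, and N5, with its methyl group and one hydrogen, sits on that same carbon.

What does the closure produce? N5 is linked to C2 through that carbon and C1, so a ring closes. The product is `C=C1[C-:1](N)[C@H:2](O)[N@@H+:5]1C`, a ring of four atoms as drawn. In it N5 holds a formal positive charge, and C1 holds a formal negative charge. The methylene group stays outside the ring.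

What shape does the saddle point have? The reacting atoms form a ring of four atoms there.

Where do the geometries come from? The saddle point and the minima on both sides of it were optimised at B3LYP-D3(BJ)/def2-SVP in the gas phase. Every other level enters as a single point on those structures.

How is the energy to be counted? Throughout, barriers are counted from the minimum at the reactant end of the path; unless something else is named they are given in electronic energy, in the gas phase, at B3LYP-D3(BJ)/def2-SVP.

What does the dispersion term do to the height of this saddle point? In the calculation, at B3LYP-D3(BJ)/def2-SVP, in electronic energy, the D3(BJ) dispersion term moves the barrier, counted from the minimum at the reactant end of the path, by 0.1 kcal/mol, which counts as about the same.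

How high is the barrier when the level is changed, taking the two small-basis levels and then the two levels with the other basis set? For this ring closure, the barrier in electronic energy above the minimum at the reactant end of the path in the gas phase, always with the saddle point and the minima on both sides as optimised at B3LYP-D3(BJ)/def2-SVP, comes to 64.6 kcal/mol at B3LYP-D3(BJ)/def2-SVP, 64.5 kcal/mol at B3LYP/def2-SVP, 65.6 kcal/mol at M06-2X/def2-TZVP and 63.6 kcal/mol at ωB97M-V/def2-TZVP.

What does the step cost between its two ends? At the level of the geometries the computed value is a reaction energy of 55.1 kcal/mol in electronic energy between the minima at the two ends of the path at B3LYP-D3(BJ)/def2-SVP in the gas phase. With the dispersion term left out, the closure has a reaction energy of 55.1 kcal/mol in electronic energy between the minima at the two ends of the path at B3LYP/def2-SVP//B3LYP-D3(BJ)/def2-SVP in the gas phase. The next level assigns the step a reaction energy of 52.2 kcal/mol in electronic energy between the minima at the two ends of the path at M06-2X/def2-TZVP//B3LYP-D3(BJ)/def2-SVP in the gas phase. The remaining single points yield a reaction energy of 51.1 kcal/mol in electronic energy between the minima at the two ends of the path at ωB97M-V/def2-TZVP//B3LYP-D3(BJ)/def2-SVP in the gas phase.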